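Let us draw the step across the board: `N#C[C:7]1=[C:4](Cl)[C@H:3]2O[C@@H:6]1[CH:8]=[CH:5]2>>N#C[c:7]1[c:4](Cl)[cH:3]o[cH:6]1.[CH:5]#[CH:8]`. At first sight the forecaster thought of a bicycle opening and a furan ring appearing, and it reasoned that these two changes should make the step clearly exothermic.

Before we follow that thought, we walk round the drawing slowly, atom by atom. The oxygen bridges C3 and C6. C3 is bonded to C4, and C4 carries the chlorine. C6 is bonded to C7, and C7 carries the cyano group. C4 and C7 share a double bond. A second double bond joins C5 and C8, with C5 tied to C3 and C8 tied to C6. C3, C6, C5 and C8 each carry one hydrogen.

The step drawn here, read from left to right, is a retro-Diels-Alder loss of an alkyne from a 7-oxanorbornadiene to a furan.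

Two bonds break, C3-C5 and C6-C8, and no new bond joins two atoms that were apart. C5 and C8 leave as acetylene, with C8-C5 as its triple bond. C3, C4, C7, C6 and the oxygen remain as the five-membered ring of the furan, with the chlorine and the cyano group still in their places. In the furan as drawn, C3-C4 and C7-C6 rise to double bonds and C4-C7 drops to a single bond. Let us keep all those labels in front of us.

The forecaster went on from the exothermic step to the position of the saddle point. The forecaster concluded that the transition state should be central. The forecaster expected C3-C5 and C6-C8 to stretch out of ordinary single bonds with only a slight difference between them. The forecaster reasoned that the cyano group on C7 should be the stronger acceptor, and that C6-C8 should therefore be slightly longer than C3-C5, beside the weaker chlorine on C4. For the height of the climb the forecaster thought of the furan ring again. It reasoned that the forming ring should lower the cost relative to an all-carbon analogue, and that the substituents should help spread the developing pi density.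

Now we turn to the calculation, and we take the questions in the order they come to us at the board: distances, then bond orders, then the height. We start from a C3-C5 distance of 1.55 Å at the reactant end of the path and a C6-C8 distance of 1.55 Å. How far apart do these atoms stand at the top of the climb? On the chlorine side the calculation has a C3-C5 distance of 2.21 Å at the transition state. The forecast of 2.20 Å for C3-C5 came out 0.01 Å too short, which counts as a hit. On the cyano side the optimised structure has a C6-C8 distance of 2.12 Å. The forecast of 2.24 Å for C6-C8 came out 0.12 Å too long, which counts as a hit. Setting the two side by side, C6-C8 at the transition state, 2.12 Å, is shorter than C3-C5, 2.21 Å. The forecaster's guess that C6-C8 would be the longer bond does not hold.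

Next we look at the electrons. Charges are IAO charges and bond orders are Wiberg bond orders in the IAO basis, at B3LYP-D3(BJ)/def2-SVP. The two breaking bonds show C3-C5 with a bond order of 0.35 at the transition state and C6-C8 with a bond order of 0.40. Around the forming furan ring stand C3-C4 with a bond order of 1.30, C7-C6 with a bond order of 1.24 and C4-C7 with a bond order of 1.40. The departing fragment has C8-C5 with a bond order of 2.50. How far have the breaking bonds come? C3-C5 stands at 63% of its change in bond order, and C6-C8 stands at 59% of its change in bond order. On average the two breaking bonds stand at 61% of their change in bond order. On the position of the saddle point, the blind forecast that the transition state would be central does not hold: the saddle point is late.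

That leaves the height, and we write the terms of the energies on the board. Here the level is ωB97M-V/def2-TZVP//B3LYP-D3(BJ)/def2-SVP in the gas phase, energies are told in electronic energy and a barrier is measured from the minimum at the reactant end of the path, save where something else is named. The path has a single stage. First, what a surrounding continuum does to the climb. Going from the gas phase to the SMD (solvation model based on density) continuum model of acetonitrile at B3LYP-D3(BJ)/def2-SVP, in electronic energy, raises the barrier, counted from the reactant at its lowest located minimum, by 1.2 kcal/mol. Going from the gas phase to the SMD (solvation model based on density) continuum model of toluene at B3LYP-D3(BJ)/def2-SVP, in electronic energy, raises the barrier, counted from the reactant at its lowest located minimum, by 1.6 kcal/mol. As for the climb itself, level after level on the same structures (the saddle point and the minima on both sides, from B3LYP-D3(BJ)/def2-SVP), the barrier in electronic energy above the minimum at the reactant end of the path in the gas phase reads 39.3 kcal/mol at B3LYP-D3(BJ)/def2-SVP, 41.5 kcal/mol at B3LYP/6-31G(d), 40.2 kcal/mol at M06-2X/def2-TZVP, 44.5 kcal/mol at ωB97X-D/def2-TZVP and 43.6 kcal/mol at ωB97M-V/def2-TZVP. The blind forecast of 34.0 kcal/mol for the barrier in electronic energy above the minimum at the reactant end of the path at ωB97M-V/def2-TZVP//B3LYP-D3(BJ)/def2-SVP in the gas phase came out 9.6 kcal/mol too low.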